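Bonds to make and break, read off the drawn reaction: `[BH3-:6][NH3+:1].COC[CH:4]=[O:2]>>[BH2:6][NH2:1].COC[CH2:4][OH:2]`. The step drawn here, read from left to right, is a transfer of two hydrogens from an amine borane to a carbonyl group. H1-O2 forms and H6-C4 forms; H1-N1 breaks and B6-H6 breaks. That is two bonds formed and two broken, and each of the two moving hydrogens ends on a new atom. C4-O2 drops to a single bond.

The left-hand molecule is the amine borane. B6 and N1 are joined by a single bond, drawn with a formal negative charge on B6 and a formal positive charge on N1. B6 carries three hydrogens, H6 among them; N1 carries three hydrogens, H1 among them. The other two hydrogens on each of these atoms stay in place in the drawn product.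

The right-hand molecule is methoxyacetaldehyde. Its carbonyl carbon C4 carries a double bond to O2, one hydrogen and a methylene carbon. That methylene carbon is bonded to the methoxy oxygen, which carries the methyl group. No bond of the methoxy group changes in this step. Neither molecule holds a ring, and each is neutral overall.

New on the organic side: C4 now bears the former H6 beside its original hydrogen, and O2 bears the former H1 as a hydroxyl group, which makes this product an alcohol. On the other side, B6 and N1 each bear two hydrogens, and neither atom is drawn with a formal charge.

On geometries from B3LYP-D3(BJ)/def2-SVP throughout: electronic energies in the gas phase, with barriers from the complex of the two partners. Counted from the separated molecules this step's barrier at B3LYP-D3(BJ)/def2-SVP is negative, -1.4 kcal/mol: the two first bind to a complex 10.5 kcal/mol below them, and the saddle point still lies below where they started; so the barriers here count from that complex. Keep basis-set superposition in mind: with a double-zeta basis, partners that sit close use each other's basis functions, so the complex and the saddle point both come out a few kcal/mol too low relative to the separated molecules. From B3LYP-D3(BJ)/def2-SVP to ωB97M-V/def2-TZVP this step's barrier goes from 9.1 kcal/mol to 13.1 kcal/mol: by +4.0 kcal/mol. The class's own record, 155 steps computed alike: a median move of +3.4 kcal/mol, eight of ten from +2.4 kcal/mol to +4.3 kcal/mol: this step lies inside that span. A next step of this class computed alike: its barrier at B3LYP-D3(BJ)/def2-SVP plus the class's median, give or take 1.0 kcal/mol, is what to expect at ωB97M-V/def2-TZVP: it held in eight of ten or more of these steps. This step's own sum, 12.5 kcal/mol, misses its barrier at ωB97M-V/def2-TZVP by 0.6 kcal/mol: within the allowance; with nothing added the two barriers lie 4.0 kcal/mol apart; this step is one of the 155 steps counted.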